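Student: When these two molecules meet, `C[C:9]#[N+:7][CH2-:2].C[C:1]#[C:3]c1ccccc1F>>C[C:9]1=[N:7][CH2:2][C:1](C)=[C:3]1c1ccccc1F`, how high is the barrier, and what does the transition state look like?

Tutor: The forecaster's first thought was that the methylene carbon C2 would be the nucleophilic end of the dipole and that the nitrile carbon C9 would be the softer end, though it was probably mistaken about the nucleophilic end, which in a simple nitrile ylide is usually the nitrile carbon. Before we follow that thought, let us fix what is on the page. As drawn, from left to right, this step is a 1,3-dipolar cycloaddition of a nitrile ylide to an alkyne. To keep the names straight, partner A is `[CH2-:2][N+:7]#[C:9]C`, which bears C2, N7 and C9, and partner B is `C[C:1]#[C:3]c1ccccc1F`, which bears C1 and C3. Reading the drawing, C1 carries a methyl group, C3 carries the fluorophenyl group, and C9 carries a methyl group. Two bonds form, C9-C3 and C2-C1, and the product holds a five-membered ring. In that ring C3-C1 drops to a double bond, and C9 ends up double-bonded to N7.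

Now back to the forecaster. It reasoned that the aryl group on C3 would polarize the triple bond and make C1 the better electrophilic site, since negative charge building on C3 would spread into the aromatic ring. The forecaster expected C2 to lead the attack on C1. It expected C2-C1 to be the shorter of the two forming contacts at the transition state, with C9-C3 trailing it. The forecaster reasoned that the alkyne lacked a strong acceptor and that the methyl groups would add cost at both forming bonds. It reasoned from these two points to a figure for the barrier above the complex. The forecaster thought that the step would release a great deal of energy because two strong new bonds would be paid for with one pi bond of each partner. It inferred that the transition state should lie early, with both forming bonds still long.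

Now let us turn to the calculation. The level is ωB97M-V/def2-TZVP//B3LYP-D3(BJ)/def2-SVP in the gas phase and the energies are given in electronic energy, unless something else is named; a barrier is counted from the complex of the two partners. The step has two barrier figures. One is a 5.2 kcal/mol barrier in electronic energy above the separated molecules at B3LYP-D3(BJ)/def2-SVP in the gas phase. The other is a 12.8 kcal/mol barrier in electronic energy above the complex of the two partners at ωB97M-V/def2-TZVP//B3LYP-D3(BJ)/def2-SVP in the gas phase. The blind forecast of 14.0 kcal/mol for the barrier in electronic energy above the complex of the two partners at ωB97M-V/def2-TZVP//B3LYP-D3(BJ)/def2-SVP in the gas phase came out 1.2 kcal/mol too high, which counts as a hit. Across the whole path, the calculation has a -91.4 kcal/mol reaction energy in electronic energy between the minima at the two ends of the path at ωB97M-V/def2-TZVP//B3LYP-D3(BJ)/def2-SVP in the gas phase.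

What does the climb pay for? The electronic distortion energy of partner B at B3LYP-D3(BJ)/def2-SVP in the gas phase, 8.0 kcal/mol, is smaller than that of partner A, 10.6 kcal/mol. Against that stands an electronic interaction energy of -13.3 kcal/mol between the two distorted partners at the transition state at B3LYP-D3(BJ)/def2-SVP in the gas phase.

Next comes the shape of the path. The path runs in one stage. The motion across the saddle point has a single imaginary frequency of 316i cm-1. Of the stretching of the two forming bonds in the imaginary mode, C2-C1 makes up 72%.

How long are the forming contacts there? The optimised structure has a C9-C3 distance of 2.49 Å at the transition state. The forecast of 2.60 Å for C9-C3 came out 0.11 Å too long, which counts as a hit. The second contact shows a C2-C1 distance of 2.47 Å. The forecast of 2.20 Å for C2-C1 came out 0.27 Å too short. For scale, the path closes with a C9-C3 distance of 1.49 Å at the product end of the path and a C2-C1 distance of 1.51 Å.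

Distances tell only part of it, so we also look at the bonding itself. Bond orders are Wiberg bond orders in the IAO basis and charges are IAO charges, at B3LYP-D3(BJ)/def2-SVP. The bond order of C9-C3 at the transition state, 0.17, and that of C2-C1, 0.21, are about the same. Inside the partners, the saddle point has a bond order of 2.52 for C3-C1 at the transition state and a bond order of 1.42 for C2-N7. C9-C3 has covered 16% of the way to its product bond order, and C2-C1 has covered 21% of the way to its product bond order. Over both new bonds, the two forming bonds have made 18% of their change in bond order on average.

Where along the path does that place the saddle point? The blind forecast that the transition state would be early holds: the saddle point is early.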